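Let us put the two molecules on the board, `COC[N:4]=[N+:6]=[N-:2]` and `N#C[C:7](C#N)=[CH2:1]`. On the left we have a chain of three nitrogens. N4 carries a methoxymethyl group, N6 stands in the middle with its formal positive charge, and N2 is the bare terminal nitrogen with its formal negative charge. On the right we have a carbon-carbon double bond with two unlike ends. C7 bears two cyano groups, and C1 is a bare methylene end.

N4 and N2 are the two ends of the chain, C7 and C1 are the two ends of the double bond, and two pairings are open. In the substituted carbon at substituted nitrogen path, drawn as `COC[N:4]=[N+:6]=[N-:2].N#C[C:7](C#N)=[CH2:1]>>COC[N:4]1[N:6]=[N:2][CH2:1][C:7]1(C#N)C#N`, N4-C7 forms and N2-C1 forms, and the ring closes to `COCN1N=NCC1(C#N)C#N`. In the substituted carbon at terminal nitrogen path, drawn as `COC[N:4]=[N+:6]=[N-:2].N#C[C:7](C#N)=[CH2:1]>>COC[N:4]1[N:6]=[N:2][C:7](C#N)(C#N)[CH2:1]1`, the partners swap: N4-C1 forms and N2-C7 forms, and the ring closes to `COC[N:4]1[CH2:1][C:7](C#N)(C#N)[N:2]=[N:6]1`. Each product holds a five-membered ring of three nitrogens and two carbons. In both drawings C7-C1 drops to a single bond, and N4-N6 drops to a single bond.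

What might one read from these structures alone? The forecaster reasoned that the two cyano groups would drain electron density from the double bond. It thought that the azide, with its alkyl group on N4, would be the comparatively electron-rich partner. The forecaster expected the filled orbital of the azide to meet the empty orbital of the alkene. It reasoned that the empty orbital would be concentrated at C1 and, mistakenly, that the filled orbital would be concentrated at N2, though in an alkyl azide that orbital is largest on the substituted nitrogen, N4. On that mistaken premise, the best matched pairing should be N2 with C1 and N4 with C7. In the rival path, N2 would have to bond to C7, and that pairing was thought to be poorly matched. The forecaster expected that the substituted carbon at substituted nitrogen path would have the lower barrier by a clear margin.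

For the energies, the setting, unless another is named: electronic energy, ωB97M-V/def2-TZVP//B3LYP-D3(BJ)/def2-SVP, the gas phase, with a barrier measured from the separated molecules. The blind forecast that the substituted carbon at substituted nitrogen path would have the lower barrier does not hold: the barrier in electronic energy above the separated molecules at ωB97M-V/def2-TZVP//B3LYP-D3(BJ)/def2-SVP in the gas phase on the substituted carbon at terminal nitrogen path, 12.8 kcal/mol, is lower than that on the substituted carbon at substituted nitrogen path, 17.8 kcal/mol. On the size of the gap, the blind forecast of 4.0 kcal/mol for the gap by which the substituted carbon at substituted nitrogen path would lie below the other, both barriers taken in electronic energy above the separated molecules at ωB97M-V/def2-TZVP//B3LYP-D3(BJ)/def2-SVP in the gas phase, came out 9.0 kcal/mol too large.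

From the two barriers we can now say it: the substituted carbon at terminal nitrogen path is favoured over the substituted carbon at substituted nitrogen path, of the paths computed. In figures, the barrier in electronic energy above the separated molecules at ωB97M-V/def2-TZVP//B3LYP-D3(BJ)/def2-SVP in the gas phase of the substituted carbon at terminal nitrogen path lies 5.0 kcal/mol below that of the substituted carbon at substituted nitrogen path.

Now we go to the two transition states, and we fix our scale for the bonds: bond orders are Wiberg bond orders in the IAO basis, at B3LYP-D3(BJ)/def2-SVP. Take the substituted carbon at substituted nitrogen path. N4-C7 has made 27% of its change in bond order at the transition state of the substituted carbon at substituted nitrogen path, and N2-C1 has made 50% of its change in bond order. At the transition state of the substituted carbon at substituted nitrogen path, N4-C7 is less advanced than N2-C1.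

We read the other path the same way. N4-C1 has made 48% of its change in bond order at the transition state of the substituted carbon at terminal nitrogen path, and N2-C7 has made 23% of its change in bond order. N4-C1 is further along than N2-C7 at the transition state of the substituted carbon at terminal nitrogen path.

How far has each pair of new bonds come as a pair? The mean share of their change in bond order that the two forming bonds have made at the transition state of the substituted carbon at substituted nitrogen path, 39%, and that at the transition state of the substituted carbon at terminal nitrogen path, 35%, are about the same. And how evenly do the two bonds of a pair move? The synchronicity at the transition state of the substituted carbon at substituted nitrogen path, 0.70, is larger than that at the transition state of the substituted carbon at terminal nitrogen path, 0.64. Where on the path do the two saddle points stand? The transition state is early in both paths.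

What about the two ring products, measured against the starting molecules? The reaction energy in electronic energy between the separate, relaxed molecules of the two sides at ωB97M-V/def2-TZVP//B3LYP-D3(BJ)/def2-SVP in the gas phase on the substituted carbon at substituted nitrogen path, -23.5 kcal/mol, and that on the substituted carbon at terminal nitrogen path, -23.7 kcal/mol, are about the same.

And the barriers from the calculation that supplied the geometries? The barrier in electronic energy above the separated molecules at B3LYP-D3(BJ)/def2-SVP in the gas phase on the substituted carbon at substituted nitrogen path, 11.2 kcal/mol, is higher than that on the substituted carbon at terminal nitrogen path, 7.2 kcal/mol.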